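Look with me at the groups around the reacting atoms in this reaction: `C[C:8](/[CH:5]=[N:7]/c1ccc(-c2ccccn2)cc1)=[N+:3]=[N-:6]>>C[c:8]1[cH:5][n:7](-c2ccc(-c3ccccn3)cc2)[n:6][n:3]1`. As drawn, from left to right, this step is a ring closure of an alpha-diazoimine to a 1,2,3-triazole. What do you see on the left? C8 carries a methyl group and belongs to the diazo unit, in which N3 is bonded to C8 and N6 stands at the open end. As drawn, N3 bears the formal positive charge and N6 the formal negative one. Next to C8 stands C5, a carbon with a single hydrogen, and C5 is joined by a double bond to the imine nitrogen N7. What does N7 carry? An aryl group: a benzene ring with N7 on one carbon and, para to it, a pyridine ring attached through the carbon next to the pyridine nitrogen.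

Now, which bonds have to change? Walk along the chain N6, N3, C8, C5, N7 and you reach its two ends, N6 and N7, with no bond between them on the left. The new bond is N7-N6, and it closes the chain. What happens to the imine double bond? N7-C5 drops to a single bond, C5-C8 rises to a double bond, and C8-N3 drops to a single bond. The formal charges of the diazo unit are gone on the right. You now have a five-membered ring, in which N7 bears the aryl group along with its bonds to C5 and N6, and N6 lies between N3 and N7.

Both barriers count from the minimum at the reactant end of the path, at B3LYP-D3(BJ)/def2-SVP, with geometries and harmonic frequencies of that level, as an ideal gas at 298.15 K and 1 atm; in this class one molecule passes through the saddle point. Zero-point energy, thermal enthalpy and entropy all change on the way up; the first two changes, and minus the temperature times the third, make the electronic barrier a free energy of activation. A correction of +0.5 kcal/mol leads from this step's barrier of 6.6 kcal/mol in electronic energy to 7.1 kcal/mol in free energy. The entropy term alone comes to +1.3 kcal/mol: a single molecule keeps its translation and nearly all its rotation on the way to the saddle point. The class is counted over 38 steps: their median correction is +0.8 kcal/mol, and four in five of them fall between +0.2 kcal/mol and +1.1 kcal/mol; the step told here lies inside that range. To estimate a further step of this class, add 0.8 kcal/mol to its electronic barrier and expect to be within 0.6 kcal/mol, as for at least four in five counted steps. Tried on this step: 6.6 kcal/mol and 0.8 kcal/mol add up to 7.4 kcal/mol; the calculation gives 7.1 kcal/mol: 0.3 kcal/mol off, inside the margin.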